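How far does one group on a single carbon of a triple bond move the barrier of a ring closure? Take the difluoromethyl member as drawn, `O=[C:2]=[C:1](F)F.C[C:3]#[C:6]C(F)F>>C[C:3]1=[C:6](C(F)F)[C:2](=O)[C:1]1(F)F`, and beside it the ethyl member, `O=[C:2]=[C:1](F)F.CC[C:6]#[C:3]C>>CC[C:6]1=[C:3](C)[C:1](F)(F)[C:2]1=O`. In both, the partner `O=[C:2]=[C:1](F)F` brings C1 and C2, and the triple bond brings C3 and C6. C1-C3 and C2-C6 are the two new bonds, formed in the same step, and C1-C2 drops to a single bond and C3-C6 to a double bond. The product `CC1=C(C(F)F)C(=O)C1(F)F` holds a four-membered ring.

What changes is the group on C6: difluoromethyl in one member, ethyl in the other. C6 is an atom that gains a bond, and C3, its neighbour across the triple bond, carries a methyl group in both. Three things have to be known about this change. Does the barrier respond at all? Does the transition state respond, and at which bond? Does the end of the step respond?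

Energies need a common footing, and here energies are given in electronic energy at ωB97M-V/def2-TZVP//B3LYP-D3(BJ)/def2-SVP in the gas phase and a barrier is counted from the complex of the two partners, unless something else is named. In the calculation, from the ethyl member to the difluoromethyl member the barrier in electronic energy above the complex of the two partners at ωB97M-V/def2-TZVP//B3LYP-D3(BJ)/def2-SVP in the gas phase goes up by 4.0 kcal/mol, from 6.8 kcal/mol to 10.8 kcal/mol.

A sceptic still has to look at the transition state of each member. The bond to ask about is C2-C6, the one that ends on the carbon carrying the group, and beside it stands C1-C3. Progress along a bond needs a measure, and the bond orders are of Wiberg's kind, in the IAO basis, at B3LYP-D3(BJ)/def2-SVP. Which of the two new bonds has come further in the difluoromethyl member? C2-C6 is further along than C1-C3 at the transition state of the difluoromethyl member. And in the ethyl member? At the transition state of the ethyl member, C2-C6 is further along than C1-C3. Where on the path do these structures lie? The transition state is early in both members. Do the shares of change differ, bond by bond, or in how evenly the two bonds grow? The two members are about the same in the mean share of their change in bond order that the two forming bonds have made, the share of its change in bond order that C1-C3 has made, the share of its change in bond order that C2-C6 has made and the synchronicity, all at the transition state.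

That leaves the end of the step. The difluoromethyl member comes to a reaction energy for the difluoromethyl member of -70.5 kcal/mol in electronic energy between the minima at the two ends of the path at ωB97M-V/def2-TZVP//B3LYP-D3(BJ)/def2-SVP in the gas phase. The ethyl member comes to a reaction energy for the ethyl member of -71.5 kcal/mol in electronic energy between the minima at the two ends of the path at ωB97M-V/def2-TZVP//B3LYP-D3(BJ)/def2-SVP in the gas phase.

One last check is the barrier of each member once more, at the level of the geometries. The difluoromethyl member has a barrier of 8.0 kcal/mol in electronic energy above the complex of the two partners at B3LYP-D3(BJ)/def2-SVP in the gas phase for the difluoromethyl member. The ethyl member has a barrier of 5.0 kcal/mol in electronic energy above the complex of the two partners at B3LYP-D3(BJ)/def2-SVP in the gas phase for the ethyl member.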